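How high is the barrier to this turn? Start from the drawing: `Cc1ccc2c(=O)[n:3]([CH3:5])[c:7](-[c:2]3[c:1]([CH:9]=[CH2:4])[cH:12]cc[cH:11]3)[c:10]([Br:6])c2c1`.

The energies and coordinates stem from OrbMol v2 (a neural network potential).

Read it from the left of the axis to the right. You see a phenyl ring, and at C1 it carries a vinyl group made of C9 and C4. That ring is bonded through C2-C7 to a fused lactam system. In the lactam ring, a carbonyl carbon sits beside N3, and the far benzene ring of the fused system carries a methyl group, well away from the moving bond.

What kind of motion is this? No bond forms or breaks: this is a biaryl-type turn through the plane. The group joined through C9-C1 turns as well.

Which atoms guard the axis? Of the four atoms beside the axis, C10 bears a bromine, N3 bears a methyl group, C1 bears an alkene or imine carbon and C11 bears a hydrogen.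

Which of them meet on the way through? In the flat form C1 lines up with N3, and C11 with C10.

The drawing leaves the shape along the path open, and it leaves the cost open too. Take the shape first, and follow the three points in order.

How far do the rings turn? The angle between the two ring planes reads 17° at the saddle, against about 80° in the first minimum and about 75° in the second minimum. The dihedral angle C1-C2-C7-C10 measures 169° at the saddle point.

Does the frame around the axis respond? At the saddle point C2-C7 reads 1.50 Å; it is 1.49 Å in the first minimum and 1.49 Å in the second minimum. At the saddle point the angle C2-C7-C10 comes to 127°; it is 123° in the first minimum and 123° in the second minimum.

What happens at the contacts? At the saddle point, where C1 meets N3, H9···H5 is down to 2.40 Å. At the saddle point, where C11 meets C10, H11···Br6 is down to 2.46 Å.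

The potential was fitted to ωB97M-V/def2-TZVPD.

Now return to your opening question and take the energies.

Gas-phase electronic energy is meant, measured from the starting minimum.

The turn through the transition state costs a 34.7 kcal/mol barrier.

The path was followed from one starting conformer.

And where does the path finish? The end lies at 0.8 kcal/mol against the start, which counts as level.

A second flat form, C1 beside C10, was left out.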